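`O=c1o[cH:8][cH:3][cH:5][c:1]1F.OC[C:7]#[CH:9]>>O=C1O[C@H:8]2[CH:3]=[CH:5][C@:1]1(F)[C:7](CO)=[CH:9]2`

`O=c1o[cH:8][cH:3][cH:5][c:1]1F.[CH:7]#[CH:9]>>O=C1O[C@H:8]2[CH:3]=[CH:5][C@:1]1(F)[CH:7]=[CH:9]2`

Taken from left to right as drawn, the one reaction is a Diels-Alder reaction of a 2-pyrone with an alkyne and so is the other.

The left-hand side of the hydroxymethyl member and of the hydrogen member holds the same fluorinated pyrone: a six-membered ring made of the ring oxygen, the carbonyl carbon, C1 with its fluorine, C5, C3 and C8, with C8 bonded to the ring oxygen. Its partner is an alkyne, with C7 triple-bonded to C9. The right-hand side of each member is one bridged molecule in which C1 and C8 are linked three ways: through the carbonyl carbon and the ring oxygen, through C5 and C3, and through C7 and C9. That side has two new bonds, C1-C7 and C8-C9. No link between atoms is gone. C1-C5 and C3-C8 each drop to a single bond, C5-C3 rises to a double bond, and C7-C9 goes from a triple to a double bond. The one group that changes stands on C7: a hydroxymethyl group in the hydroxymethyl member, a hydrogen in the hydrogen member. On both sides of each reaction it sits directly on C7, an atom whose bonds change: on the left at the alkyne end, on the right on the carbon bonded to C1 and double-bonded to C9.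

Reactants and products keep the structures optimised at B3LYP-D3(BJ)/def2-SVP, at whichever level their energy is computed; for both members the reaction energy is taken between the separate, relaxed molecules of the two sides, right-hand side less left-hand side; gas phase and electronic energy are common to the four reaction energies; lower means further towards the negative; at 1.0 kcal/mol or less apart, two reaction energies are too close to call.

The reaction energies at M06-2X/def2-TZVP are -37.9 kcal/mol (the hydroxymethyl member) and -36.8 kcal/mol (the hydrogen member): a difference of 1.1 kcal/mol, and the hydroxymethyl member lies lower.

The hydroxymethyl member's reaction energy at ωB97M-V/def2-TZVP amounts to -42.6 kcal/mol, the hydrogen member's to -40.9 kcal/mol; the difference comes to 1.7 kcal/mol, and the lower value belongs to the hydroxymethyl member.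

On paper, the hydrogen member's reaction forwards and the hydroxymethyl member's backwards add up to an exchange, whose energy is the hydrogen member's reaction energy less the hydroxymethyl member's.

As the level changes, the hydroxymethyl member's reaction energy shifts by -4.7 kcal/mol, the hydrogen member's by -4.1 kcal/mol; the difference reads +1.1 kcal/mol at M06-2X/def2-TZVP and +1.7 kcal/mol at ωB97M-V/def2-TZVP and so changes by 0.6 kcal/mol.

Within the class (533 counted pairs from 315 reactions), a reaction energy shifts by 4.8 kcal/mol in the median, a difference by 0.5 kcal/mol (sizes only); eight in ten differences change by 0.8 kcal/mol at most; 421 pairs can be ranked at M06-2X/def2-TZVP, and at ωB97M-V/def2-TZVP the ranking is unchanged in 389, reversed in none and lost, as too close, in 32; that count includes this pair.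

If the pair is a new one of this class, the difference at M06-2X/def2-TZVP serves as the estimate at ωB97M-V/def2-TZVP, to within 0.8 kcal/mol eight times out of ten; of the 421 ranked pairs the ranking survives in 389; for a single reaction energy the median shift is 4.8 kcal/mol, two times the difference's 0.5 kcal/mol or more; what is measured is the change of level, not the error of either level.

Held against that rule, this pair's difference changes by 0.6 kcal/mol, within the rule's 0.8 kcal/mol; the ranking is the same both times: the hydroxymethyl member lies lower at M06-2X/def2-TZVP and at ωB97M-V/def2-TZVP.

How often such an estimate holds was counted on some computed cases of the class; for further cases it may hold less often.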